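Bonds to make and break in `Fc1c(F)c(F)c([C@@H:1]2O[CH2:4][CH:9]=[CH:8]2)c(F)c1F>>Fc1c(F)c(F)c(-[c:1]2o[cH:4][cH:9][cH:8]2)c(F)c1F.[H][H]`: H1-H4 forms, while H1-C1 and C4-H4 break. As drawn, from left to right, this step is a loss of dihydrogen from a five-membered ring (a 1,4-elimination across the ring). The reactant is a dihydrofuran carrying a pentafluorophenyl ring: a five-membered ring of C1, C8, C9, C4 and one oxygen that has no label. The oxygen links C1 and C4. The one double bond of this ring is C8-C9 as drawn, so C8 and C9 each bear one hydrogen, C8 is the ring neighbour of C1, and C9 is the ring neighbour of C4. C1 is the stereocentre of the drawing. It has four different partners: H1, the oxygen, C8 and a carbon of the pentafluorophenyl ring. C4 is a methylene carbon, bonded to H4, another hydrogen with no label, the oxygen and C9. H1 and H4 therefore start on two different carbons, each bonded to the ring oxygen. The pentafluorophenyl ring has a fluorine on each of its five other carbons, and its link to C1 is a single bond on both sides of the arrow. The reactant and both products are neutral as drawn, with no formal charge on any atom. Across the arrow, C1-C8 rises to a double bond, C9-C4 rises to a double bond, and C8-C9 drops to a single bond. The new ring is a furan: C1 bears the pentafluorophenyl ring and no hydrogen, and C4 bears one hydrogen. H1 and H4 leave as dihydrogen, the second product. On geometries from B3LYP-D3(BJ)/def2-SVP throughout: electronic energies in the gas phase, with barriers from the reactant at its lowest located minimum. At B3LYP-D3(BJ)/def2-SVP this step's barrier is 51.7 kcal/mol, at B3LYP-D3(BJ)/def2-TZVP 53.1 kcal/mol: a move by +1.4 kcal/mol. That move has a median of +0.9 kcal/mol in its class (149 steps computed alike) and runs from +0.3 kcal/mol to +1.7 kcal/mol in eight of ten: this step lies inside that span. The barrier at B3LYP-D3(BJ)/def2-SVP with the class's median added came within 0.8 kcal/mol of the barrier at B3LYP-D3(BJ)/def2-TZVP in eight of ten or more of these steps: allow for as much on a next step of the class. Held against this step: the sum, 52.6 kcal/mol, lies 0.5 kcal/mol from the barrier at B3LYP-D3(BJ)/def2-TZVP, 53.1 kcal/mol: inside the allowance.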